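`Br[C:5]([CH:8]=[CH2:9])=[CH2:1].C1CC1[CH:3]=[O:2]>>Br[C:5]1=[CH:8][CH2:9][C@H:3](C2CC2)[O:2][CH2:1]1`

`Br[C:5]([CH:8]=[CH2:9])=[CH2:1].COC[CH:3]=[O:2]>>COC[C@H:3]1[CH2:9][CH:8]=[C:5](Br)[CH2:1][O:2]1`

Read from left to right, both reactions drawn here are of one class: each is a hetero-Diels-Alder reaction of a diene with a heterodienophile.

The cyclopropyl member and the methoxymethyl member use the same diene, a four-carbon chain with bromine on C5: C1 is a terminal methylene doubly bonded to C5, C5 is singly bonded to C8, and C8 is doubly bonded to the terminal methylene C9. The partner in each case is an aldehyde, with C3 doubly bonded to O2 and carrying one hydrogen. Two bonds form: C9-C3 and C1-O2. Nothing leaves either molecule. C3-O2, C5-C1 and C9-C8 each drop to a single bond, and C8-C5 rises to a double bond. The one thing changed is the group on C3, the aldehyde carbon, an atom that gains a bond. In the cyclopropyl member that group is a three-carbon ring joined through one of its carbons. In the methoxymethyl member it is a methylene carrying a methoxy group. Each product is a ring of six atoms, O2, C1, C5, C8, C9 and C3, with a double bond between C5 and C8 and bromine on C5. The varied group stands outside the ring, on C3, which is now a stereocentre.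

Which barrier is the lower is said only for gaps over 1.0 kcal/mol; the numbers compared are electronic energies in the gas phase; both members' barriers are counted from the separated molecules; one set of geometries, from B3LYP-D3(BJ)/def2-SVP, serves both levels. At B3LYP-D3(BJ)/def2-SVP one finds a barrier of 24.4 kcal/mol for the cyclopropyl member and of 17.9 kcal/mol for the methoxymethyl member; between the two lies a gap of 6.5 kcal/mol, the methoxymethyl member being the lower. At B3LYP-D3(BJ)/def2-TZVP the calculation gives 27.7 kcal/mol for the cyclopropyl member and 21.8 kcal/mol for the methoxymethyl member: the two lie 5.9 kcal/mol apart, and the methoxymethyl member has the lower barrier. With the change of level the cyclopropyl member's barrier moves by +3.3 kcal/mol and the methoxymethyl member's by +3.9 kcal/mol; the methoxymethyl member's barrier less the cyclopropyl member's makes a gap of -6.5 kcal/mol before the change and of -5.9 kcal/mol after, a move of 0.6 kcal/mol. Across 509 counted pairs of 516 reactions in this class, a gap moves by 0.3 kcal/mol in the median where a barrier moves by 3.8 kcal/mol (sizes alone), and by 0.9 kcal/mol or less in eight pairs of ten; counted over the 357 pairs whose gap is called at B3LYP-D3(BJ)/def2-SVP: the same order at B3LYP-D3(BJ)/def2-TZVP in 334, the other order in 1, too close to call in 22; this pair is one of those counted. With a further pair of the class in view, the gap at B3LYP-D3(BJ)/def2-TZVP is usually found within 0.9 kcal/mol of the gap at B3LYP-D3(BJ)/def2-SVP; against a gap's 0.3 kcal/mol, a barrier's own median move is 3.8 kcal/mol: twice as much or more; the 0.9 kcal/mol comes from the spread of the gaps' moves and says nothing of the error of either level. Worked on this pair: a move of 0.6 kcal/mol, within the allowance of 0.9 kcal/mol; and the order stands: the lower barrier is the methoxymethyl member's at B3LYP-D3(BJ)/def2-SVP and at B3LYP-D3(BJ)/def2-TZVP.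

How often such an estimate holds was counted on some computed cases of the class; for further cases it may hold less often.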